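Both reactions start from a boron atom bound to a nitrogen that carries a methyl group, a hydrogen and an aryl ring. One member, with its reacting atoms labelled, is drawn as `C[N@@H+:9](c1ccc(Br)cc1)[BH3-:3].[CH2:7]=[O:2]>>C[N:9](c1ccc(Br)cc1)[BH2:3].[CH3:7][OH:2]`. N9 bears H9 and B3 bears H3, and formaldehyde offers C7 and O2 as the receiving atoms. The other member starts from `[BH3-:3][N@@H+:9](C)c1ccccc1OC` and meets the same partner, `C=O`. The one change is the group on N9: a 4-bromophenyl ring in one member, a 2-methoxyphenyl ring in the other. That ring is attached directly to N9, a reacting atom, and N9 gives up H9 as the H9-N9 bond breaks. The bromine stands para to N9 on the ring, and the methoxy group stands ortho to it, next to the ring carbon that holds N9.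

The forecaster reasoned that the barrier would depend mostly on the hydridic character of H3 and less on the acidity of H9. It judged that a para bromine would make H3 slightly less hydridic and H9 slightly more acidic, and it thought that these two effects would largely offset. The forecaster argued that the methoxy oxygen would stabilise the free reactant through a contact with H9, and it expected that contact to be lost at the transition state. It also expected the ortho group to obstruct the approach of the carbonyl. The forecaster concluded that the 4-bromophenyl member would have the lower barrier.

The level is ωB97M-V/def2-TZVP//B3LYP-D3(BJ)/def2-SVP in the gas phase, the energies are given in electronic energy and a barrier is counted from the separated molecules, unless something else is named. On the order of the two members, the blind forecast that the 4-bromophenyl member would have the lower barrier holds: the barrier in electronic energy above the separated molecules at ωB97M-V/def2-TZVP//B3LYP-D3(BJ)/def2-SVP in the gas phase for the 2-methoxyphenyl member, 4.2 kcal/mol, is higher than that for the 4-bromophenyl member, 2.6 kcal/mol. The barrier in electronic energy above the separated molecules at ωB97M-V/def2-TZVP//B3LYP-D3(BJ)/def2-SVP in the gas phase of the 4-bromophenyl member lies 1.6 kcal/mol below that of the 2-methoxyphenyl member. The blind forecast of 1.5 kcal/mol for the gap by which the 4-bromophenyl member would lie below the other, both barriers taken in electronic energy above the separated molecules at ωB97M-V/def2-TZVP//B3LYP-D3(BJ)/def2-SVP in the gas phase, came out 0.1 kcal/mol too small, which counts as a hit.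

Now the transition states. Charges are IAO charges and bond orders are Wiberg bond orders in the IAO basis, at B3LYP-D3(BJ)/def2-SVP. The optimised structures show 1.40 Å for H9-O2 and 1.40 Å for H3-C7 and 1.12 Å for H9-N9 and 1.37 Å for B3-H3 at the transition state of the 4-bromophenyl member, against 1.44 Å for H9-O2 and 1.42 Å for H3-C7 and 1.10 Å for H9-N9 and 1.36 Å for B3-H3 at the transition state of the 2-methoxyphenyl member. The varied ring stands on N9, and H9 is the hydrogen that travels from N9 to O2. At the receiving end of that transfer, H9-O2 at the transition state of the 4-bromophenyl member, 1.40 Å, is shorter than that bond at the transition state of the 2-methoxyphenyl member, 1.44 Å. At the transition state of the 4-bromophenyl member, H9-O2 and H9-N9 are about equally far along, and at the transition state of the 2-methoxyphenyl member, H9-O2 and H9-N9 are about equally far along.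

The second hydrogen, H3, travels from B3 to C7. B3-H3 and H3-C7 are about equally far along at the transition state of the 4-bromophenyl member, and B3-H3 and H3-C7 are about equally far along at the transition state of the 2-methoxyphenyl member.

Setting the two transfers side by side, H3-C7 is further along than H9-O2 at the transition state of the 4-bromophenyl member, and B3-H3 is further along than H9-N9 at the transition state of the 4-bromophenyl member. For the other member, H3-C7 is further along than H9-O2 at the transition state of the 2-methoxyphenyl member, and at the transition state of the 2-methoxyphenyl member, H9-N9 is less advanced than B3-H3. The two members are about the same in the H3-C7 distance, the H9-N9 distance, the B3-H3 distance, the charge on H9, the charge on N9, the charge on B3, the charge on H3, the charge on C7 and the charge on O2, all at the transition state. The transition state is early in both members.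

The drawn products are `BN(C)c1ccc(Br)cc1` or `BN(C)c1ccccc1OC`, each with `CO`. As for where the step ends, the reaction energy in electronic energy between the separate, relaxed molecules of the two sides at ωB97M-V/def2-TZVP//B3LYP-D3(BJ)/def2-SVP in the gas phase for the 2-methoxyphenyl member, -25.0 kcal/mol, is higher than that for the 4-bromophenyl member, -28.2 kcal/mol. For comparison with the barriers above, the barrier in electronic energy above the separated molecules at B3LYP-D3(BJ)/def2-SVP in the gas phase for the 2-methoxyphenyl member, -3.4 kcal/mol, is higher than that for the 4-bromophenyl member, -5.0 kcal/mol.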